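The first partner, `N#Cc1cccc([C:7]#[N+:8][O-:5])c1`, carries a linear unit of three atoms on a benzene ring: carbon C7, bonded to the ring, then N8 with a formal positive charge, then O5 with a formal negative charge. A cyano group sits on the same benzene ring, meta to C7. The second partner, `C[C:3]1=[CH:6]C1`, is a ring of three carbons with one double bond, C6-C3. C3 bears a methyl group, C6 bears a hydrogen, and a methylene carbon joins the two.

In the product `C[C@@:3]12C[C@@H:6]1[C:7](c1cccc(C#N)c1)=[N:8][O:5]2` the small carbon ring is still there, now sharing an edge with a new ring of five atoms. The drawn structures show what this takes. C7-C6 forms and O5-C3 forms. C7-N8 drops to a double bond, and C6-C3 drops to a single bond. The aryl group stays on C7 and the methyl group stays on C3, which now also holds the oxygen.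

Two conventions come before any number. Throughout, by bond order is meant the Wiberg bond order in the IAO basis. For the energies, barriers are counted from the complex of the two partners; unless something else is named they are given in electronic energy, in the gas phase, at B3LYP-D3(BJ)/def2-SVP.

Where do the four end atoms stand when the bond changes open, and what has the energy reached there? The thing to look at is the pair of gaps between the partners, from C7 to C6 and from O5 to C3. In the calculation, 2% into the stretch of the path in which the bonds change, the electronic energy at B3LYP-D3(BJ)/def2-SVP in the gas phase stands at 8.3 kcal/mol above the complex of the two partners; C7-C6 is 2.54 Å long (bond order 0.06), O5-C3 is 2.68 Å long (0.05).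

Where along this stretch does the top of the path lie? The reacting atoms there form a ring of five atoms, and the transition state comes at 21% of the stretch of the path in which the bonds change. Judged by how far the bond changes have come, the transition state is early.

How high is that top? The path's own level gives a barrier of 11.6 kcal/mol in electronic energy above the complex of the two partners at B3LYP-D3(BJ)/def2-SVP in the gas phase. On the same geometries, the second level yields a barrier of 14.0 kcal/mol in electronic energy above the complex of the two partners at ωB97M-V/def2-TZVP//B3LYP-D3(BJ)/def2-SVP in the gas phase.

Does the path pause anywhere between the partners and the product? According to the computed profile, the path runs in one stage.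

How do the two new bonds keep pace with each other? Each has its own mark along the stretch. For the carbon-carbon contact, C7-C6 is half changed at 38% of the stretch of the path in which the bonds change. For the oxygen-carbon contact, O5-C3 is half changed at 53% of that stretch.

What does the molecule look like between those two marks? The same two gaps are the thing to watch again, now with the energy beside them. At this place on the computed path, 49% into the stretch of the path in which the bonds change, the electronic energy at B3LYP-D3(BJ)/def2-SVP in the gas phase stands at 1.6 kcal/mol below the complex of the two partners; C7-C6 is 1.91 Å long (bond order 0.69), O5-C3 is 2.23 Å long (0.42).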